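The forecaster could see the structures, the two bonds marked as breaking and the question put to it; it could see no energy, no distance and no bond order. The drawing is all that a reader has at this point too, so it is the place to start: `N#C[C:9]1=[C:10](C#N)[C@@:7]2(c3ccncc3)[CH:2]=[CH:3][C@@H:5]1[CH2:6][CH2:8]2>>N#C[c:9]1[c:10](C#N)[c:7](-c2ccncc2)[cH:2][cH:3][cH:5]1.[CH2:6]=[CH2:8]`.

The step drawn here, read from left to right, is a retro-Diels-Alder loss of an alkene from a bicyclooctadiene to an arene.

What can be read off is this. C9 and C10 each carry a cyano group and share a double bond, and C2 and C3 share the other double bond of the bicycle. C7 carries the pyridyl group and C5 a hydrogen. Both are bridgeheads, joined by the two-carbon bridge, with C6 on C5 and C8 on C7. The bonds C7-C8 and C5-C6 break. C6 and C8 leave as ethylene, and C9, C10, C7, C2, C3 and C5 stay behind as a six-membered ring.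

Three things have to be known: how high the barrier is, how long each breaking bond has become at the transition state, and where that transition state sits on the path. The drawing answers none of them, so each answer from the structures alone is a forecast.

The forecaster reasoned that the two cyano groups would leave the double bond between C9 and C10 electron-poor. It thought that this and the rigid bicyclic frame would both lower the barrier. It expected a barrier somewhat below that of a plain bicyclooctadiene. The forecaster reasoned that C7-C8 would be the weaker bond at a quaternary carbon bearing the pyridyl group. It expected that bond to be the longer one at the transition state, and it expected C5-C6 to lag slightly. The forecaster reasoned that the forming ring would make both bonds loosen together. The forecaster also reasoned that the stretching needed to begin delocalising the ring would place the saddle point near the middle of the path. The forecaster concluded that the transition state would be central.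

Each of these claims now needs its number, and a number needs its frame: the level is ωB97M-V/def2-TZVP//B3LYP-D3(BJ)/def2-SVP in the gas phase and the energies are given in electronic energy, unless something else is named; a barrier is counted from the minimum at the reactant end of the path.

Does the medium move the height? Going from the gas phase to the SMD (solvation model based on density) continuum model of acetonitrile at B3LYP-D3(BJ)/def2-SVP, in electronic energy, moves the barrier, counted from the reactant at its lowest located minimum, by 0.5 kcal/mol, which counts as about the same. Going from the gas phase to the SMD (solvation model based on density) continuum model of toluene at B3LYP-D3(BJ)/def2-SVP, in electronic energy, moves the barrier, counted from the reactant at its lowest located minimum, by 0.2 kcal/mol, which counts as about the same.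

Does the height depend on the functional and the basis set? A sceptic wants all of them in view before settling on one: on the geometries optimised at B3LYP-D3(BJ)/def2-SVP, the saddle point's and those of the minima on both sides, the barrier in electronic energy above the minimum at the reactant end of the path in the gas phase comes to 28.4 kcal/mol at B3LYP-D3(BJ)/def2-SVP, 25.9 kcal/mol at B3LYP-D3(BJ)/def2-TZVP, 35.8 kcal/mol at ωB97X-D/6-311+G(d,p), 37.6 kcal/mol at ωB97X-D/def2-SVP and 35.3 kcal/mol at ωB97M-V/def2-TZVP. On the height itself, the blind forecast of 37.0 kcal/mol for the barrier in electronic energy above the minimum at the reactant end of the path at ωB97M-V/def2-TZVP//B3LYP-D3(BJ)/def2-SVP in the gas phase came out 1.7 kcal/mol too high, which counts as a hit.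

Next come the two bonds, and a stretch can only be judged from its starting point. The path begins with a C7-C8 distance of 1.58 Å at the reactant end of the path and a C5-C6 distance of 1.57 Å.

What has become of each at the saddle point? The optimised structure has a C7-C8 distance of 2.19 Å at the transition state. The forecast of 2.30 Å for C7-C8 came out 0.11 Å too long, which counts as a hit. The same structure has a C5-C6 distance of 2.02 Å, and the forecast of 2.18 Å for C5-C6 came out 0.16 Å too long.

Is this a genuine saddle point, and what moves in it? The structure has a single imaginary frequency of 557i cm-1. Of the stretching of the two breaking bonds in the imaginary mode, C7-C8 makes up 35%. Of the stretching of the two breaking bonds in the imaginary mode, C5-C6 makes up 65%.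

How many stages does the path have? Along the path the bonds change in one stage.

Distances leave one question open: how much bonding is left at each site? Charges are IAO charges and bond orders are Wiberg bond orders in the IAO basis, at B3LYP-D3(BJ)/def2-SVP. The two breaking bonds stand at a C7-C8 bond order of 0.42 at the transition state and a C5-C6 bond order of 0.51. Between the departing carbons lies a C6-C8 bond order of 1.41. The ring bonds at C7 show a C7-C10 bond order of 1.15 and a C7-C2 bond order of 1.19. Those at C5 show a C9-C5 bond order of 1.15 and a C5-C3 bond order of 1.18. The two drawn double bonds of the ring stand at a C10-C9 bond order of 1.48 and a C3-C2 bond order of 1.68.

The charges at the ends of the bridge need both ends of the comparison. C6 starts with a charge of -0.23 e on C6 at the reactant end of the path and shows a charge of -0.26 e on C6 at the transition state. C8 starts with a charge of -0.24 e on C8 at the reactant end of the path and shows a charge of -0.26 e on C8 at the transition state.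

That leaves the position of the transition state, which needs a measure of how far the breaking bonds have travelled. C7-C8 has covered 55% of the way to its product bond order, and C5-C6 has covered 47% of the way to its product bond order. The two breaking bonds have made 51% of their change in bond order on average. The blind forecast that the transition state would be central holds: the transition state is central.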